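Note to self: read the groups off the drawing. A chlorine sits on the end carbon of one ketene and a methoxy group on the end carbon of the other: `ClC=[C:8]=[O:3].CO[CH:9]=[C:1]=O>>CO[C@@H:9]1/[C:8](=C\Cl)[O:3][C:1]1=O`. As drawn, from left to right, this step is a [2+2] cycloaddition of two ketenes to a 4-alkylidene beta-lactone (the diketene type).

Take the partners one at a time. `[O:3]=[C:8]=CCl` is chloroketene. Its central carbon is C8, with a double bond to O3 on one side and, on the other, a double bond to an unlabelled carbon that carries the chlorine and one hydrogen. C8 itself carries no substituent, and the chlorine sits next door to it. `CO[CH:9]=[C:1]=O` is methoxyketene. Its end carbon is C9, which bears the methoxy oxygen and one hydrogen and has a double bond to the central carbon C1. C1 has its own unlabelled oxygen, double-bonded on the other side, and no substituent. So the methoxy group stands directly on a reacting atom, and the chlorine stands one atom away from one.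

Now the bonds. C9-C8 forms, joining the end carbon of methoxyketene to the central carbon of chloroketene. C1-O3 forms, joining the central carbon of methoxyketene to the oxygen of chloroketene. C9-C1 drops to a single bond, and C8-O3 drops to a single bond.

The product has a new four-membered ring made of C9, C8, O3 and C1. C9 now bears the methoxy group and its hydrogen and is a stereocentre, C8 keeps its double bond out of the ring to the chlorine-bearing carbon, and C1 is a ring carbonyl carbon bonded to O3.

Geometries from B3LYP-D3(BJ)/def2-SVP; on them electronic energies in the gas phase, barriers from the separated molecules. This step's barrier is 13.1 kcal/mol at B3LYP/def2-SVP and 6.9 kcal/mol at B3LYP-D3(BJ)/def2-SVP: it moves by -6.2 kcal/mol. That move has a median of -6.1 kcal/mol in its class (266 steps computed alike) and runs from -7.6 kcal/mol to -4.8 kcal/mol in eight of ten: this step lies inside that span. In eight of ten or more of these steps the class's median, added to the barrier at B3LYP/def2-SVP, gave the barrier at B3LYP-D3(BJ)/def2-SVP to within 1.5 kcal/mol: on a next step of the class computed alike allow for that much. This step's own sum, 7.0 kcal/mol, misses its barrier at B3LYP-D3(BJ)/def2-SVP by 0.1 kcal/mol: within the allowance.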